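`F[C:3]([CH:7]=[CH2:4])=[CH2:6].O=C[C:9](Cl)=[CH2:5]`

Six atoms make up the ring in which everything changes: C4, C7, C3 and C6 of the diene `[CH2:4]=[CH:7][C:3](=[CH2:6])F`, and C5 and C9 of its partner `[CH2:5]=[C:9](Cl)C=O`. Reading the drawn structures, C4-C9 forms and C6-C5 forms. C7-C3 rises to a double bond, while C4-C7, C3-C6 and C9-C5 each drop to a single bond. The product is `O=C[C@@:9]1(Cl)[CH2:4][CH:7]=[C:3](F)[CH2:6][CH2:5]1`, with fluorine on C3 and with chlorine and the aldehyde group on C9. The saddle point is exo, with the diene s-cis.

How high is the barrier? Before any number can be trusted, what has to be known about it? A convention comes first: unless something else is named, an energy here is an electronic energy at ωB97M-V/def2-TZVP on geometries from B3LYP-D3(BJ)/def2-SVP in the gas phase, and a barrier is counted from the separated molecules. On those terms the calculation finds a 17.3 kcal/mol barrier in electronic energy above the separated molecules at ωB97M-V/def2-TZVP//B3LYP-D3(BJ)/def2-SVP in the gas phase.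

What does the vibrational ground state do to this? Computed on the optimised structures, going from electronic energy to electronic energy with zero-point energy at B3LYP-D3(BJ)/def2-SVP in the gas phase raises the barrier, counted from the separated molecules, by 1.6 kcal/mol. The resulting figure is a 19.0 kcal/mol barrier in electronic energy with zero-point energy above the separated molecules at ωB97M-V/def2-TZVP//B3LYP-D3(BJ)/def2-SVP in the gas phase.

The enthalpy of activation is the difference in heat content, thermal terms included, between the saddle point and the starting molecules. Here it appears as an 18.4 kcal/mol barrier in enthalpy above the separated molecules at ωB97M-V/def2-TZVP//B3LYP-D3(BJ)/def2-SVP in the gas phase.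

And the free energy? For this saddle point, going from electronic energy to free energy (harmonic, 1 atm) at B3LYP-D3(BJ)/def2-SVP in the gas phase raises the barrier, counted from the separated molecules, by 14.4 kcal/mol. That leaves a 31.8 kcal/mol barrier in free energy (harmonic, 1 atm) above the separated molecules at ωB97M-V/def2-TZVP//B3LYP-D3(BJ)/def2-SVP in the gas phase. Does the handling of the low modes matter? With them treated differently the result is a 32.3 kcal/mol barrier in free energy (low modes after Grimme, 1 atm) above the separated molecules at ωB97M-V/def2-TZVP//B3LYP-D3(BJ)/def2-SVP in the gas phase. Which standard state is meant? The other choice yields a 29.9 kcal/mol barrier in free energy (harmonic, 1 M) above the separated molecules at ωB97M-V/def2-TZVP//B3LYP-D3(BJ)/def2-SVP in the gas phase, and with both changes made one has a 30.5 kcal/mol barrier in free energy (low modes after Grimme, 1 M) above the separated molecules at ωB97M-V/def2-TZVP//B3LYP-D3(BJ)/def2-SVP in the gas phase.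

What does the number owe to the level of theory? Side by side, with the saddle point and the minima on both sides kept as optimised at B3LYP-D3(BJ)/def2-SVP, the barrier in electronic energy above the separated molecules in the gas phase comes to 9.5 kcal/mol at B3LYP-D3(BJ)/def2-SVP, 17.8 kcal/mol at B3LYP/6-31G(d), 14.2 kcal/mol at M06-2X/6-311+G(d,p) and 17.3 kcal/mol at ωB97M-V/def2-TZVP. Measured against the geometry's own level, going from B3LYP-D3(BJ)/def2-SVP to B3LYP/6-31G(d)//B3LYP-D3(BJ)/def2-SVP, in electronic energy in the gas phase, raises the barrier, counted from the separated molecules, by 8.4 kcal/mol. Likewise, going from B3LYP-D3(BJ)/def2-SVP to M06-2X/6-311+G(d,p)//B3LYP-D3(BJ)/def2-SVP, in electronic energy in the gas phase, raises the barrier, counted from the separated molecules, by 4.8 kcal/mol.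

What of a surrounding medium? In the continuum models, going from the gas phase to a conductor-like polarizable continuum model of toluene at B3LYP-D3(BJ)/def2-SVP, in electronic energy, moves the barrier, counted from the separated molecules, by 0.5 kcal/mol, which counts as about the same. For the second solvent, going from the gas phase to a conductor-like polarizable continuum model of acetonitrile at B3LYP-D3(BJ)/def2-SVP, in electronic energy, moves the barrier, counted from the separated molecules, by 1.0 kcal/mol, which counts as about the same. With the other model of that solvent, going from the gas phase to the SMD (solvation model based on density) continuum model of acetonitrile at B3LYP-D3(BJ)/def2-SVP, in electronic energy, lowers the barrier, counted from the separated molecules, by 1.8 kcal/mol.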